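In the diene `[CH2:1]=[CH:7][C:8](=[CH2:6])F` a fluorine atom stands on the inner carbon C8, next to the methylene end C6, while the other methylene end, C1, is joined to the unsubstituted C7. In the dienophile `C/[CH:9]=[CH:4]/C#N` the cyano group sits on C4 and a methyl group on C9, on opposite sides of the double bond. In the step `F[C:8]([CH:7]=[CH2:1])=[CH2:6].C/[CH:9]=[CH:4]/C#N>>C[C@H:9]1[CH2:1][CH:7]=[C:8](F)[CH2:6][C@@H:4]1C#N` the bond C1-C9 forms and the bond C6-C4 forms. C7-C8 rises to a double bond, whereas C1-C7, C8-C6 and C9-C4 each drop to a single bond. The product `C[C@H]1CC=C(F)C[C@@H]1C#N` is a cyclohexene that carries the fluorine on its double bond. At the transition state the reacting atoms form a ring of six atoms, in the endo arrangement.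

The forecaster reasoned that the cyano group activates the dienophile only moderately. It reasoned that the methyl group on C9 pushes electron density back and should make the climb somewhat harder than for the dienophile without methyl. The fluorine was thought to be a pi donor that would help the diene only slightly. For the reaction energy the forecaster argued that two pi bonds are traded for two sigma bonds in an unstrained ring, so a strong release of energy was expected.

A convention comes before the energies: unless something else is named, an energy here is an electronic energy at ωB97M-V/def2-TZVP on geometries from B3LYP-D3(BJ)/def2-SVP in the gas phase, and a barrier is counted from the separated molecules. For the saddle point the calculation finds a barrier of 24.1 kcal/mol in electronic energy above the separated molecules at ωB97M-V/def2-TZVP//B3LYP-D3(BJ)/def2-SVP in the gas phase. On this height, the blind forecast of 23.0 kcal/mol for the barrier in electronic energy above the separated molecules at ωB97M-V/def2-TZVP//B3LYP-D3(BJ)/def2-SVP in the gas phase was 1.1 kcal/mol too low, which counts as a hit. The blind forecast of -37.0 kcal/mol for the reaction energy in electronic energy between the separate, relaxed molecules of the two sides at ωB97M-V/def2-TZVP//B3LYP-D3(BJ)/def2-SVP in the gas phase was 8.3 kcal/mol too high.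

The same saddle point can be quoted in other kinds of energy. With the vibrations at rest included, going from electronic energy to electronic energy with zero-point energy at B3LYP-D3(BJ)/def2-SVP in the gas phase raises the barrier, counted from the separated molecules, by 1.7 kcal/mol. For the thermal step that comes next, going from electronic energy to enthalpy at B3LYP-D3(BJ)/def2-SVP in the gas phase moves the barrier, counted from the separated molecules, by 0.8 kcal/mol, which counts as about the same. For the free energy, going from electronic energy to free energy (harmonic, 1 atm) at B3LYP-D3(BJ)/def2-SVP in the gas phase raises the barrier, counted from the separated molecules, by 14.7 kcal/mol. The standard state of a free energy for dissolved species is a fixed concentration of one mole per litre for every species, in place of a fixed gas pressure. In that standard state the optimised structures yield a barrier of 36.8 kcal/mol in free energy (harmonic, 1 M) above the separated molecules at ωB97M-V/def2-TZVP//B3LYP-D3(BJ)/def2-SVP in the gas phase. With the other treatment of the low modes the result is a barrier of 37.3 kcal/mol in free energy (low modes after Grimme, 1 M) above the separated molecules at ωB97M-V/def2-TZVP//B3LYP-D3(BJ)/def2-SVP in the gas phase.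

The count can also start from another point, the complex that the two partners form, and this leads to a barrier of 24.7 kcal/mol in electronic energy above the complex of the two partners at ωB97M-V/def2-TZVP//B3LYP-D3(BJ)/def2-SVP in the gas phase.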